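`C/[CH:1]=[CH:3]/[CH-:2][N+:5]#[C:6]c1ccc(F)cc1>>C[C@H:1]1[CH:3]=[CH:2][N:5]=[C:6]1c1ccc(F)cc1`

`C/[CH:1]=[CH:3]/[CH-:2][N+:5]#[C:6]c1ccc([N+](=O)[O-])cc1>>C[C@@H:1]1[CH:3]=[CH:2][N:5]=[C:6]1c1ccc([N+](=O)[O-])cc1`

The two reactions drawn here belong to one class: read from left to right, each is a 1,5-electrocyclisation of a C-vinyl nitrile ylide.

The one change between the two structures lies on the benzene ring: the 4-fluorophenyl member has a fluorine atom at the para position, and the 4-nitrophenyl member has a nitro group in that place. The rest of the two starting molecules is drawn alike. Each is an open chain running C1, C3, C2, N5, C6. C1 carries a methyl group and is double-bonded to C3. C3 is singly bonded to C2, the carbon drawn with the negative charge. C2 is attached to N5, the nitrogen drawn with the positive charge, and N5 is triple-bonded to C6, which carries the aryl ring.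

In both reactions the two ends of the chain join: C6-C1 forms and closes a ring. C2-C3 rises to a double bond, and C3-C1 drops to a single bond. The carbon-nitrogen triple bond of the ylide is drawn as a double bond in the product. Nothing drawn breaks.

The changed group stands on neither a reacting atom nor a neighbour of one. C6 gains a bond, and the ring carbon attached to C6 is its neighbour; the fluorine or the nitro group stands at the opposite corner of the benzene ring from that carbon.

Each product is a five-membered ring of four carbons and one nitrogen, with one carbon-carbon double bond and one carbon-nitrogen double bond. The aryl ring stays on C6, and C1 now holds its methyl group and a hydrogen.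

Which barrier is the lower is said only for gaps over 1.0 kcal/mol; either member's barrier starts from the reactant at its lowest located minimum; no structure is optimised anew for the other kind of energy: geometries and harmonic frequencies are those of B3LYP-D3(BJ)/def2-SVP; the level B3LYP-D3(BJ)/def2-SVP and the gas phase apply to every barrier here; 298.15 K and 1 atm, ideal gas, are the conditions of the free energies.

In electronic energy, the 4-fluorophenyl member has a barrier of 12.0 kcal/mol and the 4-nitrophenyl member one of 12.5 kcal/mol: 0.5 kcal/mol apart, and so too close to call.

For the 4-fluorophenyl member the barrier in free energy is 13.2 kcal/mol, for the 4-nitrophenyl member it is 14.4 kcal/mol, a gap of 1.2 kcal/mol with the 4-fluorophenyl member as the lower.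

The 4-fluorophenyl member's barrier moves by +1.2 kcal/mol from electronic energy to free energy, the 4-nitrophenyl member's by +1.9 kcal/mol: the gap (the 4-nitrophenyl member's barrier less the 4-fluorophenyl member's) goes from +0.5 kcal/mol to +1.2 kcal/mol and so moves by 0.7 kcal/mol.

Among 117 counted pairs that 104 reactions of the class form, the median size of a barrier's move is 0.8 kcal/mol, that of a gap's move 0.4 kcal/mol; 1.2 kcal/mol or less is the move of eight gaps in ten; of the 58 pairs whose gap is called in electronic energy, the order in free energy is the same in 43, the reverse in 1 and too close to call in 14; this pair is among those counted.

Should a further pair of this class come up, carry the gap over from electronic energy to free energy unchanged and allow 1.2 kcal/mol, which covers eight cases of ten; a barrier by itself moves by 0.8 kcal/mol in the median, at least twice as far as a gap (0.4 kcal/mol); these numbers leave aside how near the harmonic treatment comes to the truth.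

With 0.7 kcal/mol, the move of this pair's gap lies within the allowance of 1.2 kcal/mol; in electronic energy the two are too close to call; in free energy the 4-fluorophenyl member has the lower barrier.

How often such an estimate holds was counted on some computed cases of the class; for further cases it may hold less often.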